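In `[CH2:7]=[CH2:1].[H]/N=C(/C)[C:9](=C)[NH2:8]>>[H]/N=C(/C)[C:9](=C)[CH2:1][CH2:7][NH2:8]` the bonds to be made are C1-C9 and C7-N8, and the bond to be broken is C9-N8. In this step a carbon-carbon bond forms, a carbon-nitrogen bond forms, a carbon-nitrogen bond breaks and a carbon-carbon double bond becomes a single bond; the steps of its class, steps that start from two molecules, taken from a public data set and computed anew, all share this pattern of bonds between the same elements. The sorting looks at the changing bonds and at which of them share an atom, at nothing beyond in the molecules; the members hold up to 10 non-hydrogen atoms.

One molecule is ethene, `[CH2:7]=[CH2:1]`, whose carbons C1 and C7 are joined by the double bond and each carry two hydrogens and nothing else. The second molecule, `[H]/N=C(/C)[C:9](=C)[NH2:8]`, has a chain of four carbons. C9 is an alkene carbon in that chain: it is double-bonded to a terminal methylene carbon, singly bonded to N8 of an amino group, and singly bonded to an imine carbon. That imine carbon carries a methyl group and a nitrogen with one hydrogen, and N8 carries two hydrogens. C1-C7 drops to a single bond. At the saddle point C1, C7, N8 and C9 make up a ring of four atoms. New in the product is a two-carbon link between C9 and N8: C9 now bears C1 in place of the amino group, and N8 is a primary amine on C7.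

Barriers from the separated molecules, in electronic energy, in the gas phase, on geometries optimised at B3LYP-D3(BJ)/def2-SVP. The barrier of this step: 59.1 kcal/mol at M06-2X/def2-TZVP; 59.3 kcal/mol at ωB97M-V/def2-TZVP; the move, +0.2 kcal/mol. For that change the class's median is -0.9 kcal/mol over 217 steps computed alike; eight of ten lie between -2.0 kcal/mol and +0.2 kcal/mol; this step lies at the upper edge of that span. A median move of -0.9 kcal/mol is less than the scatter around it: the allowance counts for more than the median; for a next step computed alike expect the barrier at ωB97M-V/def2-TZVP within 1.1 kcal/mol of its barrier at M06-2X/def2-TZVP plus the class's median: it held in eight of ten or more of these steps. For this step the sum of 59.1 kcal/mol and the median is 58.2 kcal/mol; the barrier at ωB97M-V/def2-TZVP is 59.3 kcal/mol, 1.1 kcal/mol away, within the allowance; without the median the distance is 0.2 kcal/mol; on this step the median added makes the miss larger, not smaller. The 217 steps counted include this step.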